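`CC(=O)O[CH2:3][C:6]1([N+:5](=[O:2])[O-:8])CCCC1`

Let me start with what is drawn. C6 is a ring carbon, and it carries the nitro group through N5. That group has two oxygens, O2 and O8, and O8 bears the formal negative charge. Next to C6 sits C3, a methylene carbon that carries the ester oxygen and the hydrogen H3. The drawn ring has five carbons.

I write the whole step down: `CC(=O)O[CH2:3][C:6]1([N+:5](=[O:2])[O-:8])CCCC1>>CC(=O)O[CH:3]=[C:6]1CCCC1.[N:5](=[O:2])[OH:8]`.

The step drawn here, read from left to right, is a five-centre loss of nitrous acid from a nitroalkane.

Now I read off the changes, one bond at a time. H3-C3 breaks. C6-N5 breaks. H3-O8 forms. C3-C6 rises to a double bond. The ring stays in the organic product, now joined to C3 by that double bond. The other product holds N5, O2, O8 and H3.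

What is open? How high is the saddle point between these two ends? From which zero do I count it? How far does the number move when I hold the geometries and change the level?

I fix the terms now: the level is ωB97M-V/def2-TZVP//B3LYP-D3(BJ)/def2-SVP in the gas phase, the energies are given in electronic energy and a barrier is counted from the reactant at its lowest located minimum, unless something else is named. The calculation gives a barrier that comes to 47.0 kcal/mol above the reactant at its lowest located minimum, in electronic energy at ωB97M-V/def2-TZVP//B3LYP-D3(BJ)/def2-SVP in the gas phase.

Now the zero. One molecule goes apart here, so there is no complex of two partners to count from. The reactant end of the path has a minimum of its own, and I can start there as well. From that point the computed path has a barrier that comes to 47.0 kcal/mol above the minimum at the reactant end of the path, in electronic energy at ωB97M-V/def2-TZVP//B3LYP-D3(BJ)/def2-SVP in the gas phase.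

Next I turn to the level. I keep the structures and change the method for the energy.

One set of structures, the saddle point and the minima on both sides as optimised at B3LYP-D3(BJ)/def2-SVP, gives a barrier in electronic energy above the reactant at its lowest located minimum in the gas phase of 43.9 kcal/mol at B3LYP-D3(BJ)/def2-SVP, 45.5 kcal/mol at B3LYP/6-31G(d), 48.7 kcal/mol at M06-2X/6-311+G(d,p), 49.3 kcal/mol at ωB97X-D/def2-SVP and 47.0 kcal/mol at ωB97M-V/def2-TZVP.

Now I take the shifts one at a time, each against the level of the geometries. Going from B3LYP-D3(BJ)/def2-SVP to B3LYP/6-31G(d)//B3LYP-D3(BJ)/def2-SVP, in electronic energy in the gas phase, raises the barrier, counted from the reactant at its lowest located minimum, by 1.6 kcal/mol. Then going from B3LYP-D3(BJ)/def2-SVP to M06-2X/6-311+G(d,p)//B3LYP-D3(BJ)/def2-SVP, in electronic energy in the gas phase, raises the barrier, counted from the reactant at its lowest located minimum, by 4.8 kcal/mol. I check one more: going from B3LYP-D3(BJ)/def2-SVP to ωB97X-D/def2-SVP//B3LYP-D3(BJ)/def2-SVP, in electronic energy in the gas phase, raises the barrier, counted from the reactant at its lowest located minimum, by 5.4 kcal/mol.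

That leaves the far end of the path, where the two products stand.

The path ends with a reaction energy of 17.6 kcal/mol between the minima at the two ends of the path, in electronic energy at ωB97M-V/def2-TZVP//B3LYP-D3(BJ)/def2-SVP in the gas phase.

I add a reaction energy of 20.1 kcal/mol between the minima at the two ends of the path, in electronic energy at B3LYP-D3(BJ)/def2-SVP in the gas phase.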